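`Clc1ccccc1[C:3]#[N+:7][O-:5].C[C:9](F)=[CH2:2]>>C[C@@:9]1(F)[C:3](c2ccccc2Cl)=[N:7][O:5][CH2:2]1`

`Fc1ccc([C:3]#[N+:7][O-:5])cc1.C[C:9](F)=[CH2:2]>>C[C@:9]1(F)[C:3](c2ccc(F)cc2)=[N:7][O:5][CH2:2]1`

One class holds both reactions shown: taken from left to right as drawn, either one is a 1,3-dipolar cycloaddition of a nitrile oxide to an alkene.

The one group that changes is the aryl group on C3: the 2-chlorophenyl member has a 2-chlorophenyl there, the 4-fluorophenyl member a 4-fluorophenyl. On the left-hand side of each reaction stand two molecules. One is the nitrile oxide, with C3 triply bonded to N7, N7 bonded to O5, a formal plus charge on N7 and a formal minus charge on O5. The other is the alkene: C9 carries a methyl group and a fluorine and is doubly bonded to the methylene end C2. On the right-hand side stands one molecule, with a five-membered ring of C3, N7, O5, C2 and C9 and no formal charges. For both members the two sides differ in the same bonds: C3-C9 and O5-C2 are new, C9-C2 drops to a single bond, and C3-N7 drops to a double bond. The aryl group is bonded to C3 on both sides, so the ring stands directly on an atom whose bonds change. The halogen is further off: in the 2-chlorophenyl member its ring carbon is next to the ring carbon bonded to C3, in the 4-fluorophenyl member opposite it.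

The four reaction energies are electronic energies, computed for the gas phase; lower means further towards the negative; at 1.0 kcal/mol or less apart, two reaction energies are too close to call; at neither level is a structure relaxed again: reactants and products stand as optimised at B3LYP-D3(BJ)/def2-SVP; for both members the reaction energy is taken between the separate, relaxed molecules of the two sides, right-hand side less left-hand side.

For the reaction energy at M06-2X/def2-TZVP the calculation returns -40.0 kcal/mol for the 2-chlorophenyl member and -42.3 kcal/mol for the 4-fluorophenyl member; the two differ by 2.3 kcal/mol, with the 4-fluorophenyl member the lower.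

The 2-chlorophenyl member's reaction energy at ωB97M-V/def2-TZVP amounts to -44.4 kcal/mol, the 4-fluorophenyl member's to -46.3 kcal/mol; the 4-fluorophenyl member's reaction energy is the lower of the two, by 1.9 kcal/mol.

On paper, the 4-fluorophenyl member's reaction forwards and the 2-chlorophenyl member's backwards add up to an exchange, whose energy is the 4-fluorophenyl member's reaction energy less the 2-chlorophenyl member's.

On going from M06-2X/def2-TZVP to ωB97M-V/def2-TZVP the reaction energy of the 2-chlorophenyl member shifts by -4.4 kcal/mol, the one of the 4-fluorophenyl member by -4.0 kcal/mol; with its sign, the difference is -2.3 kcal/mol before and -1.9 kcal/mol after the change, 0.4 kcal/mol apart.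

For this class the count runs over 935 pairs, which draw on 1,017 reactions: by size, reaction energies shift by 4.2 kcal/mol in the median and differences change by 0.3 kcal/mol; eight in ten differences change by no more than 0.6 kcal/mol; ranking is possible at M06-2X/def2-TZVP for 644 pairs: at ωB97M-V/def2-TZVP the ranking comes out the same in 606, opposite in none, too close to call in 38; the pairs counted for the class include this pair.

In the case of one more pair from this class, estimate the difference at ωB97M-V/def2-TZVP by the one at M06-2X/def2-TZVP; eight times out of ten the two lie within 0.6 kcal/mol; the ranking is kept in 606 of 644 ranked pairs; single reaction energies are shifted at least twice as much, 4.2 kcal/mol against 0.3 kcal/mol in the median; agreement between the two settings is counted; the accuracy of either level is a separate matter.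

For this pair the rule is off by 0.4 kcal/mol, a miss within the 0.6 kcal/mol that covers eight pairs in ten; at M06-2X/def2-TZVP as at ωB97M-V/def2-TZVP, the lower reaction energy belongs to the 4-fluorophenyl member.

How often such an estimate holds was counted on some computed cases of the class; for further cases it may hold less often.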